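At the reactant end of the path the drawing holds two separate molecules, and every bond in them stands as it does on the left of the arrow. The step as drawn is `O=[N+]([O-])c1cccc([C:3]#[N+:4][O-:6])c1.C[C:8]#[C:2]Br>>C[c:8]1[c:3](-c2cccc([N+](=O)[O-])c2)[n:4][o:6][c:2]1Br`.

The left-hand molecule, `O=[N+]([O-])c1cccc([C:3]#[N+:4][O-:6])c1`, is a benzene ring with two substituents, one ring carbon lying between them. One is a nitro group. The other begins at C3, which is tied to the ring by a single bond and to N4 by a triple bond; N4 carries a positive charge and is bonded to O6, which carries a negative one. The second molecule, `C[C:8]#[C:2]Br`, is short: a methyl group on C8, a triple bond from C8 to C2, and a bromine atom on C2.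

The right-hand side, `C[c:8]1[c:3](-c2cccc([N+](=O)[O-])c2)[n:4][o:6][c:2]1Br`, holds a ring of five atoms: C3, N4, O6, C2 and C8, each bonded to the next and C8 back to C3. Two bonds form: C3-C8 closes one side of the ring and O6-C2 the other. So the carbon with the benzene ring joins the carbon with the methyl group, and the oxygen joins the carbon with the bromine atom. C3-N4 and C8-C2 are triple bonds on the left of the arrow and ring bonds on the right.

As drawn, from left to right, this step is a 1,3-dipolar cycloaddition of a nitrile oxide to an alkyne.

What stands open is where the transition state lies, how far the two new bonds have come there, and how high the barrier is. For the answers, energies are given in electronic energy at B3LYP-D3(BJ)/def2-SVP in the gas phase and a barrier is counted from the complex of the two partners, unless something else is named. Bond orders are Wiberg bond orders in the IAO basis and charges are IAO charges.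

Where does the transition state lie? The transition state is reached at 24% of the stretch of the path in which the bonds change. Look at C3-C8 and O6-C2: 25% into the stretch of the path in which the bonds change, the electronic energy at B3LYP-D3(BJ)/def2-SVP in the gas phase stands at 23.0 kcal/mol above the complex of the two partners; C3-C8 is 2.27 Å long (bond order 0.26), O6-C2 is 2.30 Å long (0.20).

How far have the two forming bonds come at the transition state? Early or late is judged here by the bond orders: on average the two forming bonds have come 19% of their way at the transition state (early under 40%, late over 60%), which makes it early; the place on the way, in per cent of the stretch, is a second measure.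

How high is the barrier? The computed path has a barrier of 23.0 kcal/mol at B3LYP-D3(BJ)/def2-SVP in the gas phase, in electronic energy, above the complex of the two partners, and beside it stands a barrier of 24.5 kcal/mol at ωB97M-V/def2-TZVP//B3LYP-D3(BJ)/def2-SVP in the gas phase, in electronic energy, above the complex of the two partners.

Past the transition state, how long are C3-C8 and O6-C2? 98% into the stretch of the path in which the bonds change, the electronic energy at B3LYP-D3(BJ)/def2-SVP in the gas phase stands at 54.5 kcal/mol below the complex of the two partners; C3-C8 is 1.51 Å long (bond order 1.14), O6-C2 is 1.46 Å long (1.04).

The path goes on beyond the point at 98% of that stretch: the energy there is still 18.8 kcal/mol above the minimum at the product end of the path. In the calculation the step has a -73.3 kcal/mol reaction energy at B3LYP-D3(BJ)/def2-SVP in the gas phase, in electronic energy, between the minima at the two ends of the path.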